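The step under examination is drawn here. `[Pd:1]([Cl:2])(<-[P:4](c1ccccc1)(c1ccccc1)c1ccccc1)[C@@H:6](C(OC)=O)[CH2:5]c1c(O)ccc([C@@H](n2cncn2)c2ccc(cc2)C#N)c1>>[PdH:1]<-1([Cl:2])(<-[P:4](c2ccccc2)(c2ccccc2)c2ccccc2)<-[CH:6](=[CH:5]1c1cc([C@H](c2ccc(cc2)C#N)n2ncnc2)ccc1O)C(OC)=O` By the drawing, Pd1-H5 forms, and C5-H5 breaks; C5 joins Pd1 as part of the bound alkene. What happens here is the loss of a beta hydrogen from a palladium alkyl to the metal. In the starting complex Pd1 carries triphenylphosphine and chloride. The geometries and energies were obtained with OrbMol v2, a neural network potential. The drawing leaves it out, but at the start H5 and C5 are already held by Pd1, an agostic contact. The methyl ester sits on C6, and C5 bears an aryl ring with a hydroxyl group next to the point of attachment; that ring also carries a carbon holding a triazole ring and a cyanophenyl ring. On Pd1, C6 lies opposite P4 at the start and the former H5 opposite Cl2 at the end, and no rearranged form was computed. The bound alkene ends with its two groups on one side of the double bond.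

A forecaster, given the structures, the kind of step and a remark on the starting form but no number, reasoned its way to a barrier and a saddle geometry. It took the start to be an agostic complex in which H5 already leaned on Pd1 and C5-H5 was stretched, with much of the cost of bringing the hydrogen to the metal paid, and only a short slide of H5 from C5 to the metal remaining as C5 swung in and C6-C5 gained double-bond character. It placed chloride roughly opposite H5, judging a weak, electronegative donor there no obstacle to the developing hydride, and it let triphenylphosphine, opposite C6, weaken Pd1-C6 and help that bond turn into a side-on contact. It reasoned that a neutral metal was less electron-hungry than a cationic one, which left the agostic bond of middling strength and the saddle a real but modest step. It thought the aryl group on C5 lowered the barrier by stabilising partial positive charge as the hydrogen left as a hydride, while the ester on C6 made the alkene a good acceptor of back-donation but strengthened the first metal-carbon bond a little. It allowed the ring's bulk only minor strain. It pictured a somewhat late saddle, with the new metal-hydrogen bond almost complete and C5-H5 well broken.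

The forecast now meets the calculation. OrbMol v2 imitates ωB97M-V/def2-TZVPD; a small network trained at that level on like steps corrected the electronic energies. The energies come first. Barriers count from the first minimum, in gas-phase electronic energy. The step costs a 3.1 kcal/mol barrier. One initial conformer stands behind the barrier. On the barrier the forecaster named 5.5 kcal/mol, which is 2.4 kcal/mol too high. The end lies 1.0 kcal/mol above the start. One barrier of the step, forward or back, lies near the method's error. The electronic energies include no zero-point energy, while a hydrogen moves in this step.

The geometry of the moving hydrogen comes next. Before the step C5-H5 is 1.21 Å, at the saddle point 1.67 Å. The guess of 1.50 Å for C5-H5 in the transition structure ended up 0.17 Å too short. At the transition state Pd1-H5 is 1.56 Å, after the step 1.53 Å. The forecast of 1.60 Å for Pd1-H5 at the saddle point was 0.04 Å too long. The other bonds at Pd1 complete the picture. Before the step Pd1-C5 is 2.28 Å, at the transition state 2.24 Å. Pd1-C6 is 2.03 Å before the step, 2.14 Å at the transition state and 2.24 Å after the step. C6-C5 runs from 1.49 Å before the step to 1.41 Å at the saddle point and to 1.37 Å after the step. Pd1-P4 reads 2.30 Å at the saddle, against 2.35 Å before the step and 2.26 Å after the step. Pd1-Cl2 is 2.32 Å before the step, 2.36 Å in the transition state and 2.40 Å after the step. The angle P4-Pd1-H5 is 89° in the transition structure and 81° after the step.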